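`COC(=O)[C:3]1([O:6][C:4](SC)=[S:2])CC[CH2:8]1`

Start with C3. It sits in a four-membered carbon ring and carries two groups: the methyl ester group and O6. O6 links C3 to C4, and C4 bears a methylthio group and is doubly bonded to S2. Next to C3 in the ring stands C8, a methylene carbon that bears H8. Here is the step as drawn: `COC(=O)[C:3]1([O:6][C:4](SC)=[S:2])CC[CH2:8]1>>COC(=O)[C:3]1=[CH:8]CC1.CS[C:4](=[O:6])[SH:2]`.

The step drawn here, read from left to right, is a Chugaev elimination.

Compare the two sides and you can name the changes. H8-S2 forms, while H8-C8 and C3-O6 break. C8-C3 rises to a double bond, O6-C4 rises to a double bond, and C4-S2 drops to a single bond. At the transition state the reacting atoms form a ring of six atoms.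

What would you predict from the drawing alone? The forecaster expected one concerted event in a single stage, through one saddle with no intermediate. It reasoned that C3-O6 would be weak at the quaternary carbon C3. It argued that making a double bond in the small ring would push the barrier up. It expected that conjugation of the new double bond with the ester group would pull the barrier back down. The forecaster judged a figure for the barrier from these two opposing effects. It reasoned that C3-O6 would change before H8-S2 because C3-O6 should be the weakest bond. The transition state should sit near the middle of the path.

Now for the calculation, and one convention on the energies: unless something else is named, an energy here is an electronic energy at B3LYP-D3(BJ)/def2-SVP in the gas phase and a barrier is counted from the minimum at the reactant end of the path. By bond order is meant the Wiberg bond order in the IAO basis, by charge the IAO charge.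

Put your finger on H8 and on C3-O6. 3% into the stretch of the path in which the bonds change, the electronic energy at B3LYP-D3(BJ)/def2-SVP in the gas phase stands at 14.0 kcal/mol above the minimum at the reactant end of the path; H8-S2 is 2.30 Å long (bond order 0.04), H8-C8 is 1.09 Å long (0.91), C3-O6 is 1.58 Å long (0.79).

Does the path break into stages? The blind forecast that the path would run in one stage holds: the path has a single stage.

Where does the transition state lie? The transition state comes at 56% of the stretch of the path in which the bonds change. Look again at H8 and C3-O6. 56% into the stretch of the path in which the bonds change, the electronic energy at B3LYP-D3(BJ)/def2-SVP in the gas phase stands at 30.9 kcal/mol above the minimum at the reactant end of the path; H8-S2 is 1.85 Å long (bond order 0.28), H8-C8 is 1.21 Å long (0.63), C3-O6 is 2.12 Å long (0.26). The blind forecast that the transition state would be central holds: early or late is judged here by the bond orders: on average the three forming and breaking bonds have come 44% of their way at the transition state (early under 40%, late over 60%), which makes it central; the place on the way, in per cent of the stretch, is a second measure.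

Do the bonds change together, or one after the other? Along the path H8-C8 lags behind C3-O6. C3-O6 has made half of its change by 39% of the stretch of the path in which the bonds change, and H8-S2 has made half of its change by 66% of that stretch. The blind forecast that C3-O6 would change before H8-S2 along the path holds: along the path C3-O6 changes before H8-S2.

How high is the barrier? The calculation gives a 38.2 kcal/mol barrier above the minimum at the reactant end of the path, in electronic energy at ωB97M-V/def2-TZVP//B3LYP-D3(BJ)/def2-SVP in the gas phase. The path itself has a 30.9 kcal/mol barrier above the minimum at the reactant end of the path, in electronic energy at B3LYP-D3(BJ)/def2-SVP in the gas phase. The blind forecast of 35.0 kcal/mol for the barrier in electronic energy above the minimum at the reactant end of the path at B3LYP-D3(BJ)/def2-SVP in the gas phase lies 4.1 kcal/mol over the calculated value.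

Finally, from the point at 56% of the stretch of the path in which the bonds change, the energy has 29.0 kcal/mol yet to fall to the minimum at the product end of the path. The step has a reaction energy of 1.9 kcal/mol between the minima at the two ends of the path, in electronic energy at B3LYP-D3(BJ)/def2-SVP in the gas phase.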